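Exam question: for the step `C1C[N+:5]([O-:8])=[CH:2]C1.CC(C)[C:1]#[C:6]C>>CC(C)[C:1]1=[C:6](C)[C@H:2]2CCC[N:5]2[O:8]1`, what does "the barrier" come to, and what other figures does the same saddle point carry?

Two bonds have to be made: C2-C6 and O8-C1. Of the bonds drawn in the reactants, C2-N5 drops to a single bond, and C6-C1 is triple on the left and double on the right. The reactant `[O-:8][N+:5]1=[CH:2]CCC1` is a ring of five atoms with N5 in it; C2 is double-bonded to N5, and O8 sits on N5, with the negative formal charge on O8 and the positive one on N5. The partner `C[C:6]#[C:1]C(C)C` carries an isopropyl group on C1 and a methyl group on C6. O8 thus attaches to the carbon bearing the isopropyl group, and C2 to the carbon bearing the methyl group. In `C[C:6]1=[C:1](C(C)C)[O:8][N:5]2CCC[C@H:2]12` the old ring is still there, and a new ring of five atoms, O8, C1, C6, C2 and N5, shares the C2-N5 bond with it. C2, now bonded to C6, has become a stereocentre.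

The step drawn here, read from left to right, is a 1,3-dipolar cycloaddition of a nitrone to an alkyne.

Three things are open. How high does the saddle point stand above the separated molecules? How much does that figure change with the level, with the geometries held fixed? Where does the step end?

For all energies this answer uses one convention: the level is ωB97M-V/def2-TZVP//B3LYP-D3(BJ)/def2-SVP in the gas phase, the energies are given in electronic energy and a barrier is counted from the separated molecules, unless something else is named. For the saddle point, the calculation arrives at a barrier that comes to 13.8 kcal/mol in electronic energy above the separated molecules at ωB97M-V/def2-TZVP//B3LYP-D3(BJ)/def2-SVP in the gas phase.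

Side by side, on the geometries optimised at B3LYP-D3(BJ)/def2-SVP, the saddle point's and those of the minima on both sides, the barrier in electronic energy above the separated molecules in the gas phase comes to 8.9 kcal/mol at B3LYP-D3(BJ)/def2-SVP, 14.2 kcal/mol at B3LYP-D3(BJ)/def2-TZVP, 15.6 kcal/mol at M06-2X/def2-TZVP, 11.6 kcal/mol at ωB97X-D/def2-SVP and 13.8 kcal/mol at ωB97M-V/def2-TZVP.

Now each figure goes against the level on which the geometries were optimised. For the first comparison, going from B3LYP-D3(BJ)/def2-SVP to B3LYP-D3(BJ)/def2-TZVP//B3LYP-D3(BJ)/def2-SVP, in electronic energy in the gas phase, raises the barrier, counted from the separated molecules, by 5.3 kcal/mol. Against the same reference, going from B3LYP-D3(BJ)/def2-SVP to M06-2X/def2-TZVP//B3LYP-D3(BJ)/def2-SVP, in electronic energy in the gas phase, raises the barrier, counted from the separated molecules, by 6.7 kcal/mol. Likewise, going from B3LYP-D3(BJ)/def2-SVP to ωB97X-D/def2-SVP//B3LYP-D3(BJ)/def2-SVP, in electronic energy in the gas phase, raises the barrier, counted from the separated molecules, by 2.7 kcal/mol.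

That leaves the end of the path, the bicyclic product. The step closes with a reaction energy of -40.2 kcal/mol in electronic energy between the minima at the two ends of the path at ωB97M-V/def2-TZVP//B3LYP-D3(BJ)/def2-SVP in the gas phase. The path yields a reaction energy of -36.7 kcal/mol in electronic energy between the minima at the two ends of the path at B3LYP-D3(BJ)/def2-SVP in the gas phase.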